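`COC(C[C:4]1([F:6])[N:7]=[N:1]1)OC>>COC(C[C:4][F:6])OC.[N:7]#[N:1]`

`N#CC[C:4]1([F:6])[N:7]=[N:1]1>>N#CC[C:4][F:6].[N:7]#[N:1]`

The two reactions shown share their class: either one, taken from left to right as drawn, is a loss of dinitrogen from a diazirine to a carbene.

Same in both: C4 carries F6 and a methylene carbon, and C4, N7 and N1 are the labelled atoms of the reacting core. The left-hand side of each reaction is one molecule with a three-membered ring. The ring atoms are C4, N7 and N1. The right-hand side is two molecules: dinitrogen, made of N7 and N1, and the carbene, where C4 has F6 and the methylene carbon as its only bonded neighbours.

Bond changes, told once for both members: C4-N7 and C4-N1 break, and the right-hand side has no bond between C4 and either nitrogen. N7-N1 is drawn double on the left and triple on the right. That third bond between N7 and N1 is what the right-hand side has and the left-hand side has not.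

Now the one changed group. The dimethoxymethyl member has a carbon bearing two methoxy groups and a hydrogen; the cyano member has a carbon triple-bonded to nitrogen in that place. On both sides of each reaction, the group stands on the methylene carbon, and that carbon is bonded to C4. The group is on no atom whose bonds change, and next to none. Its attached carbon lies two bonds from C4.

The same structures, those optimised in the gas phase, are used in both media; the reaction energies compared are electronic ones, from the single level B3LYP-D3(BJ)/def2-SVP; for both members the reaction energy is taken between the separate, relaxed molecules of the two sides, right-hand side less left-hand side; a difference of 1.0 kcal/mol or less is too close to call; above that, the lower reaction energy is the more negative or less positive one.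

The reaction energies in the gas phase are 14.9 kcal/mol (the dimethoxymethyl member) and 12.1 kcal/mol (the cyano member); the two differ by 2.8 kcal/mol, with the cyano member the lower.

Taken in a conductor-like polarizable continuum model of acetonitrile, the reaction energy is 13.6 kcal/mol in the dimethoxymethyl member's case and 10.6 kcal/mol in the cyano member's; the two differ by 3.0 kcal/mol, with the cyano member the lower.

Subtracting the dimethoxymethyl member's reaction energy from the cyano member's gives the energy of a formal exchange: the cyano member's reaction forwards, the dimethoxymethyl member's backwards.

Putting the conductor-like model of acetonitrile in place of the gas phase shifts the dimethoxymethyl member's reaction energy by -1.3 kcal/mol and the cyano member's by -1.5 kcal/mol; the difference was -2.8 kcal/mol and becomes -3.0 kcal/mol: a change of 0.2 kcal/mol.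

The count for this class covers 75 pairs built from 57 reactions: a reaction energy shifts by 1.6 kcal/mol in the median, a difference by 0.3 kcal/mol (sizes only); eight in ten differences change by 0.5 kcal/mol at most; a lower member is named in the gas phase in 55 pairs; in the conductor-like model of acetonitrile that member stays lower in 53, gives way in none, and the call is too close in 2; the pairs counted for the class include this pair.

If a pair is a new one of this class, take the difference in the conductor-like model of acetonitrile to be its value in the gas phase: within 0.5 kcal/mol of that value eight times out of ten; of the 55 ranked pairs the ranking survives in 53; single reaction energies are shifted at least twice as much, 1.6 kcal/mol against 0.3 kcal/mol in the median; the accuracy of the continuum model is not what these counts test.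

The rule, applied to this pair, misses by 0.2 kcal/mol, within the 0.5 kcal/mol allowed; in the gas phase as in the conductor-like model of acetonitrile, the lower reaction energy belongs to the cyano member.

How often such an estimate holds was counted on some computed cases of the class; for further cases it may hold less often.

On the same geometries the more reliable ωB97M-V/def2-TZVP gives gas-phase reaction energies of +8.4 kcal/mol for the dimethoxymethyl member and +5.9 kcal/mol for the cyano member.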